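`CC/[CH:7]=[N+:8](/C)[CH2-:4].CC[C:3]#[C:1]C>>CC[C@@H:7]1[N:8](C)[CH2:4][C:1](C)=[C:3]1CC`

`CC/[CH:7]=[N+:8](/C)[CH2-:4].CS[C:3]#[C:1]C>>CC[C@@H:7]1[N:8](C)[CH2:4][C:1](C)=[C:3]1SC`

The pair shown is made of two reactions of a single class: each time, from left to right as drawn, a 1,3-dipolar cycloaddition of an azomethine ylide to an alkyne.

The single change between the two structures is the group on C3 of the alkyne: an ethyl group in the ethyl member, and a methylthio group, joined through its sulfur atom, in the methylthio member. On the left-hand side of each reaction stand two molecules. One is the same azomethine ylide in both members: C7, carrying an ethyl group and one hydrogen, is double-bonded to N8, which carries a methyl group and the positive charge, and N8 is bonded to C4, a methylene end with the negative charge. The other is the alkyne, with C3 triple-bonded to C1 and a methyl group on C1. On the right-hand side stands one neutral molecule with a ring of five atoms: N8, C4, C1, C3 and C7. The right-hand side has two bonds that the left-hand side lacks, the new bond C7-C3 and the new bond C4-C1. No bond is gone entirely: C7-N8 drops to a single bond, and C3-C1 is a double bond in the ring. The changed group sits directly on C3, an atom whose bonds change, on both sides: on the alkyne carbon at the left, and on the ring carbon bonded to C7 at the right.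

The structures of reactants and products were optimised once, at B3LYP-D3(BJ)/def2-SVP, and both levels use them; lower means more negative or less positive, and a lower member is named only where the two differ by more than 1.0 kcal/mol; both reaction energies are defined alike: the difference between the separate, relaxed molecules of the two sides, with the left-hand side subtracted; only the level changes; the reaction energies stay electronic and in the gas phase. The ethyl member's reaction energy at B3LYP/def2-SVP amounts to -72.5 kcal/mol, the methylthio member's to -74.8 kcal/mol; the two differ by 2.3 kcal/mol, with the methylthio member the lower. The reaction energies at B3LYP-D3(BJ)/def2-SVP are -82.7 kcal/mol (the ethyl member) and -85.8 kcal/mol (the methylthio member); the two differ by 3.1 kcal/mol, with the methylthio member the lower. Run the methylthio member's reaction forwards and the ethyl member's backwards, on paper: the energy of that exchange is the methylthio member's reaction energy less the ethyl member's. As the level changes, the ethyl member's reaction energy shifts by -10.2 kcal/mol, the methylthio member's by -11.0 kcal/mol; the difference was -2.3 kcal/mol and becomes -3.1 kcal/mol: a change of 0.8 kcal/mol. Within the class (876 counted pairs from 582 reactions), a reaction energy shifts by 7.5 kcal/mol in the median, a difference by 0.6 kcal/mol (sizes only); eight in ten differences change by 1.2 kcal/mol at most; ranking is possible at B3LYP/def2-SVP for 784 pairs: at B3LYP-D3(BJ)/def2-SVP the ranking comes out the same in 755, opposite in none, too close to call in 29; this pair was itself counted for the class. In the case of one more pair from this class, the difference at B3LYP/def2-SVP is kept as the estimate at B3LYP-D3(BJ)/def2-SVP, with 1.2 kcal/mol either way covering eight cases out of ten; in 755 of the 784 ranked pairs the lower member stays the same; for a single reaction energy the median shift is 7.5 kcal/mol: at least twice a difference's 0.6 kcal/mol; the counts compare one setting with the other and give no verdict on either level. For this pair the rule is off by 0.8 kcal/mol, a miss within the 1.2 kcal/mol that covers eight pairs in ten; and the methylthio member keeps the lower reaction energy from B3LYP/def2-SVP to B3LYP-D3(BJ)/def2-SVP.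

How often such an estimate holds was counted on some computed cases of the class; for further cases it may hold less often.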